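`[CH:5]#[N+:3][S-:9].c1cc([C:1]2=[CH:7]CCC2)ccn1>>c1cc([C@@:1]23CCC[C@@H:7]2[S:9][N:3]=[CH:5]3)ccn1`

`[CH:5]#[N+:3][S-:9].CC(C)[C:1]1=[CH:7]CCC1>>CC(C)[C@@:1]12CCC[C@@H:7]1[S:9][N:3]=[CH:5]2`

Read from left to right, both reactions drawn here are of one class: each is a 1,3-dipolar cycloaddition of a nitrile sulfide to an alkene.

The single change between the two structures is the group on C1 of the cyclopentene: the 4-pyridyl member carries a pyridine ring, bonded through the carbon opposite its ring nitrogen, and the isopropyl member carries an isopropyl group, bonded through its central carbon. The other molecule is the same nitrile sulfide in both members: C5 bears one hydrogen and a triple bond to N3, N3 bears the formal positive charge, and S9 bears the formal negative charge. In the alkene, C1 is double-bonded to C7; C1 carries the group and a ring methylene, and C7 carries one hydrogen and a ring methylene. In both members two bonds form, C5-C1 and S9-C7. As drawn, no bond breaks, C5-N3 goes from triple to double, and C1-C7 drops to a single bond. The changed group sits directly on a reacting atom, C1, which gains the bond to C5. Each product is a bicycle of two five-membered rings sharing one carbon-carbon bond. The new ring runs through C1, C5, N3, S9 and C7. There, C1 is a ring-fusion carbon carrying the group, and C7 is a ring-fusion carbon carrying hydrogen and sulfur.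

The numbers compared are electronic energies at B3LYP-D3(BJ)/def2-SVP; the two barriers have the same kind of zero: the separated molecules; no lower barrier is named where the two lie within 1.0 kcal/mol; one set of geometries, from the gas phase, serves both media.

In the gas phase, the 4-pyridyl member has a barrier of 2.7 kcal/mol and the isopropyl member one of 4.1 kcal/mol; the 4-pyridyl member's is the lower by 1.4 kcal/mol.

In a conductor-like polarizable continuum model of acetonitrile the calculation gives 5.5 kcal/mol for the 4-pyridyl member and 6.1 kcal/mol for the isopropyl member; at 0.6 kcal/mol apart the two are too close to call.

From the gas phase to the conductor-like model of acetonitrile the 4-pyridyl member's barrier moves by +2.8 kcal/mol and the isopropyl member's by +2.0 kcal/mol; taken as the isopropyl member's barrier less the 4-pyridyl member's, the gap is +1.4 kcal/mol in the gas phase and +0.6 kcal/mol in the conductor-like model of acetonitrile, a move of 0.8 kcal/mol.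

Across 522 counted pairs of 364 reactions in this class, the median size of a barrier's move is 2.9 kcal/mol, that of a gap's move 0.6 kcal/mol; 1.2 kcal/mol or less is the move of eight gaps in ten; among the 284 pairs with a called gap in the gas phase the order is the same in the conductor-like model of acetonitrile for 235, the other way round for 1 and too close to call for 48; this pair is one of those counted.

Where a further pair of the class comes in, the estimate of the gap in the conductor-like model of acetonitrile is the gap in the gas phase, to within 1.2 kcal/mol in eight cases of ten; the barriers themselves move at least twice as far: 2.9 kcal/mol in the median against 0.6 kcal/mol; how true the continuum model is lies outside these numbers.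

Here the gap moves by 0.8 kcal/mol, which is within the allowance of 1.2 kcal/mol; the pair's order, called in the gas phase, comes too close to call in the conductor-like model of acetonitrile.

How often such an estimate holds was counted on some computed cases of the class; for further cases it may hold less often.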